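`COC(=O)[CH:5]=[N+:1]=[N-:9].FC(F)(F)[C:6]#[N:8]`

The ring in which the bonds change holds five reacting atoms at the saddle point, C5, N1, N9, N8 and C6, and they come from the two molecules on the left of this reaction: `COC(=O)[CH:5]=[N+:1]=[N-:9].FC(F)(F)[C:6]#[N:8]>>COC(=O)[C@@H:5]1[N:1]=[N:9][N:8]=[C:6]1C(F)(F)F`. The step drawn here, read from left to right, is a 1,3-dipolar cycloaddition of a diazo compound to a nitrile.

The diazo compound is `COC(=O)[CH:5]=[N+:1]=[N-:9]`, methyl diazoacetate. It brings three of the five atoms as a chain, C5, N1 and N9. C5 is a carbon with one hydrogen and the methyl ester group on it, and it is joined to N1 by a double bond as drawn. N1 is the middle nitrogen and carries the formal positive charge. N9 is the end nitrogen, joined to N1 by a double bond, and carries the formal negative charge. The nitrile is `[N:8]#[C:6]C(F)(F)F`, trifluoroacetonitrile. It brings the other two atoms, C6 and N8, joined by a triple bond. C6 carries the trifluoromethyl group, and N8 is the bare nitrogen end of the cyano group.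

Two bonds form, and each joins the diazo compound to the nitrile. C5-C6 is a new carbon-carbon bond, from the carbon end of the chain to the carbon of the nitrile. N9-N8 is a new nitrogen-nitrogen bond, from the nitrogen end of the chain to the nitrogen of the nitrile. C5-N1 drops to a single bond. C6-N8 drops to a double bond. N1-N9 stands as a double bond in the drawings on both sides of the arrow. No bond inside the ester group or the trifluoromethyl group changes.

The product, `COC(=O)[C@@H:5]1[N:1]=[N:9][N:8]=[C:6]1C(F)(F)F`, is an uncharged five-membered ring of two carbons and three nitrogens. Its new bonds leave C5 with four single bonds, to hydrogen, the ester group, N1 and C6, and the drawing gives C5 a defined configuration.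

B3LYP-D3(BJ)/def2-SVP for energies, geometries and harmonic frequencies alike, ideal gases at 298.15 K and 1 atm each; in this class two molecules meet at the saddle point, and barriers count from the separated molecules. From electronic to Gibbs free energy a barrier adds three changes: zero-point energy, thermal enthalpy, and entropy times minus the temperature. 12.8 kcal/mol in electronic energy, 26.2 kcal/mol in free energy: a correction of +13.4 kcal/mol. Two molecules become one unit at the saddle point, so free motion turns into vibration: the entropy term alone comes to +12.8 kcal/mol. Over 47 counted reactions of the class: a median of +13.9 kcal/mol, +12.7 kcal/mol to +14.6 kcal/mol for four in five; here it lies inside that range. For a further reaction of the class: its electronic barrier plus 13.9 kcal/mol, margin 1.2 kcal/mol: enough in at least four of five counted reactions. Here: 26.7 kcal/mol by the sum, 26.2 kcal/mol by the calculation: 0.5 kcal/mol apart, inside the margin.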